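`CO[C:3](=[CH2:6])[N-:9][N+:1]#[C:8]c1ccccc1`

Start with the bonds to be made and broken: C8-C6, C8-N1, C3-C6 and N9-C3 are the ones to watch in `CO[C:3](=[CH2:6])[N-:9][N+:1]#[C:8]c1ccccc1>>CO[C:3]1=[N:9][N:1]=[C:8](c2ccccc2)[CH2:6]1`. As drawn, from left to right, this step is a 1,5-electrocyclisation of an N-vinyl nitrile imine.

What are you looking at on the left? An open chain of five heavy atoms, C6, C3, N9, N1 and C8, with a methoxy group and a phenyl ring attached to it. Walk along the chain with me. C6 is a methylene end, and it has a double bond to C3. C3 bears the methoxy group and has a single bond to N9. N9 carries a formal negative charge, and its neighbour N1 carries a formal positive charge, so the molecule as a whole is neutral. N1 has a triple bond to C8, and C8 bears the phenyl ring.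

Which atoms have to be joined? The two ends of the chain, C6 and C8. C8-C6 forms, and it is the one new bond between atoms that were unconnected; nothing breaks outright. What happens to the bonds in between? C3-C6 drops to a single bond, N9-C3 rises to a double bond, and C8-N1 goes from triple to double. N9-N1 is drawn single on both sides of the arrow.

And on the right? `CO[C:3]1=[N:9][N:1]=[C:8](c2ccccc2)[CH2:6]1` is a five-membered ring with no formal charges left. C6 now stands in the ring as a methylene between C3 and C8, still with its two hydrogens; C3 keeps the methoxy group, and C8 keeps the phenyl ring.

Barriers from the reactant at its lowest located minimum, in electronic energy, in the gas phase, on geometries optimised at B3LYP-D3(BJ)/def2-SVP. This step's barrier is 13.4 kcal/mol at B3LYP-D3(BJ)/def2-SVP and 12.5 kcal/mol at B3LYP-D3(BJ)/def2-TZVP: it moves by -0.9 kcal/mol. Of its class 100 steps are computed alike: for them that move has a median of -1.2 kcal/mol, and eight of ten lie between -1.5 kcal/mol and -0.8 kcal/mol: this step lies inside that span. A next step of this class computed alike: its barrier at B3LYP-D3(BJ)/def2-SVP plus the class's median, give or take 0.4 kcal/mol, is what to expect at B3LYP-D3(BJ)/def2-TZVP: it held in eight of ten or more of these steps. On this step itself 13.4 kcal/mol with the median added gives 12.2 kcal/mol, 0.3 kcal/mol from the 12.5 kcal/mol at B3LYP-D3(BJ)/def2-TZVP: within that allowance; without the median added the miss is 0.9 kcal/mol; this step is itself among the 100 steps counted.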